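Two bonds have to be made in the step `COC(=O)[C:5]#[N+:8][N-:3]C.FC(F)[C:6]#[CH:4]>>COC(=O)[c:5]1[n:8][n:3](C)[cH:4][c:6]1C(F)F`: C5-C6 and N3-C4. Each new bond joins an end of one molecule to an end of the other. In the left-hand molecule, C5 carries the ester group and is tied by a triple bond to N8, which bears the positive formal charge. N8 is bonded to N3, which bears the negative formal charge and the methyl group. In the other molecule, C6 carries the difluoromethyl group and is tied by a triple bond to C4, the end that bears a hydrogen. C5 meets C6 and N3 meets C4, so the chain of C5, N8 and N3 and the pair C6 and C4 make up one ring of five atoms in the product, with the ester group and the difluoromethyl group on neighbouring ring carbons and the methyl group on N3. The step drawn here, read from left to right, is a 1,3-dipolar cycloaddition of a nitrile imine to an alkyne.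

The saddle point and the minima on both sides were optimised at B3LYP-D3(BJ)/def2-SVP in the gas phase. At the saddle point the reacting atoms form a ring of five atoms. Every other level in this paragraph is a single point on those geometries. How high is the saddle point? How far does that number differ from level to level, and what does the reaction energy come to at each?

For these questions, unless the sentence names something else, read every energy as electronic energy at B3LYP-D3(BJ)/def2-SVP in the gas phase and every barrier as measured from the separated molecules. The step has a 0.6 kcal/mol barrier in electronic energy above the separated molecules at B3LYP-D3(BJ)/def2-SVP in the gas phase. The path also holds a complex of the two partners, a second starting point for the count. That second count yields an 8.3 kcal/mol barrier in electronic energy above the complex of the two partners at B3LYP-D3(BJ)/def2-SVP in the gas phase. Counted from the complex of the two partners the barrier in electronic energy at B3LYP-D3(BJ)/def2-SVP in the gas phase is 7.7 kcal/mol higher than counted from the separated molecules. Keep basis-set superposition in mind: with a double-zeta basis, partners that sit close use each other's basis functions, so the complex and the saddle point both come out a few kcal/mol too low relative to the separated molecules. Beyond the saddle point lies the ring product. The whole step carries a -119.9 kcal/mol reaction energy in electronic energy between the separate, relaxed molecules of the two sides at B3LYP-D3(BJ)/def2-SVP in the gas phase.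

Basis sets come first: the next single point is at B3LYP-D3(BJ)/def2-TZVP. What does the saddle point cost there? The step has a 4.1 kcal/mol barrier in electronic energy above the separated molecules at B3LYP-D3(BJ)/def2-TZVP//B3LYP-D3(BJ)/def2-SVP in the gas phase. In electronic energy in the gas phase, the change from B3LYP-D3(BJ)/def2-SVP to B3LYP-D3(BJ)/def2-TZVP//B3LYP-D3(BJ)/def2-SVP raises the barrier, counted from the separated molecules, by 3.5 kcal/mol. The whole step there carries a -110.5 kcal/mol reaction energy in electronic energy between the separate, relaxed molecules of the two sides at B3LYP-D3(BJ)/def2-TZVP//B3LYP-D3(BJ)/def2-SVP in the gas phase.

One functional then takes the place of another, on the same geometries. The step now has a 4.6 kcal/mol barrier in electronic energy above the separated molecules at ωB97M-V/def2-TZVP//B3LYP-D3(BJ)/def2-SVP in the gas phase. The whole step here carries a -121.6 kcal/mol reaction energy in electronic energy between the separate, relaxed molecules of the two sides at ωB97M-V/def2-TZVP//B3LYP-D3(BJ)/def2-SVP in the gas phase. In electronic energy in the gas phase, the change from B3LYP-D3(BJ)/def2-SVP to ωB97M-V/def2-TZVP//B3LYP-D3(BJ)/def2-SVP raises the barrier, counted from the separated molecules, by 4.0 kcal/mol.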